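`C/[CH:9]=[CH:6]/[CH2:4][O:7]/[CH:5]=[CH:1]\Oc1ccccc1`

The ring of atoms in which the bonds change runs C1, C5, O7, C4, C6, C9 and back to C1, six atoms in all, in a chair at the saddle point of the step `C/[CH:9]=[CH:6]/[CH2:4][O:7]/[CH:5]=[CH:1]\Oc1ccccc1>>C[C@@H:9]([CH:6]=[CH2:4])[C@H:1](Oc1ccccc1)[CH:5]=[O:7]`. As drawn, from left to right, this step is a Claisen-type [3,3]-sigmatropic rearrangement of an allyl vinyl or allyl aryl ether, sulfide or amine.

Start with the drawing. In the reactant, O7 links two carbon chains. On one side stands C4, a methylene group joined to C6, and C6 carries a double bond to C9, which bears the methyl group. On the other side stands C5, double-bonded to C1, and C1 bears the phenoxy group. To reach the product, C1-C9 forms and O7-C4 breaks. Along the way C5-O7 rises to a double bond, C4-C6 rises to a double bond, C1-C5 drops to a single bond and C6-C9 drops to a single bond. What comes out is an aldehyde with C5 as its carbonyl carbon. C1 holds the phenoxy group and is joined to C9, and C9 holds the methyl group and a vinyl group ending in C4.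

The saddle point and the minima on both sides were optimised at B3LYP-D3(BJ)/def2-SVP, and every other level here is a single point on those geometries. How high is the barrier to this reorganisation? What does each of the other levels give, and how far do their numbers lie from the first?

For what comes next, the level is B3LYP-D3(BJ)/def2-SVP in the gas phase, the energies are given in electronic energy and a barrier is counted from the reactant at its lowest located minimum, unless something else is named. The calculation arrives at a barrier that comes to 25.0 kcal/mol above the reactant at its lowest located minimum, in electronic energy at B3LYP-D3(BJ)/def2-SVP in the gas phase. The first single point gives a barrier that comes to 24.0 kcal/mol above the reactant at its lowest located minimum, in electronic energy at B3LYP-D3(BJ)/def2-TZVP//B3LYP-D3(BJ)/def2-SVP in the gas phase. The second yields a barrier that comes to 29.0 kcal/mol above the reactant at its lowest located minimum, in electronic energy at PBE0-D3(BJ)/def2-SVP//B3LYP-D3(BJ)/def2-SVP in the gas phase. The third yields a barrier that comes to 30.0 kcal/mol above the reactant at its lowest located minimum, in electronic energy at B3LYP/6-31G(d)//B3LYP-D3(BJ)/def2-SVP in the gas phase.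

Now the energy of the product against the reactant. The optimised structures have a reaction energy of -16.3 kcal/mol between the reactant and the product, each at its lowest located minimum, in electronic energy at B3LYP-D3(BJ)/def2-SVP in the gas phase. Next comes a reaction energy of -17.1 kcal/mol between the reactant and the product, each at its lowest located minimum, in electronic energy at B3LYP-D3(BJ)/def2-TZVP//B3LYP-D3(BJ)/def2-SVP in the gas phase. Then comes a reaction energy of -16.8 kcal/mol between the reactant and the product, each at its lowest located minimum, in electronic energy at PBE0-D3(BJ)/def2-SVP//B3LYP-D3(BJ)/def2-SVP in the gas phase. The third single point has a reaction energy of -14.7 kcal/mol between the reactant and the product, each at its lowest located minimum, in electronic energy at B3LYP/6-31G(d)//B3LYP-D3(BJ)/def2-SVP in the gas phase.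

Back to the barrier, level by level, in the same order. Going from B3LYP-D3(BJ)/def2-SVP to B3LYP-D3(BJ)/def2-TZVP//B3LYP-D3(BJ)/def2-SVP, in electronic energy in the gas phase, moves the barrier, counted from the reactant at its lowest located minimum, by 1.0 kcal/mol: the two values count as about the same. For the second single point, going from B3LYP-D3(BJ)/def2-SVP to PBE0-D3(BJ)/def2-SVP//B3LYP-D3(BJ)/def2-SVP, in electronic energy in the gas phase, raises the barrier, counted from the reactant at its lowest located minimum, by 4.0 kcal/mol. For the third, going from B3LYP-D3(BJ)/def2-SVP to B3LYP/6-31G(d)//B3LYP-D3(BJ)/def2-SVP, in electronic energy in the gas phase, raises the barrier, counted from the reactant at its lowest located minimum, by 5.0 kcal/mol.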